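`C[C:9]1(C)[C:6](=O)[O:8][C@@H:1]1c1ccccc1Cl>>C[C:9](C)=[CH:1]c1ccccc1Cl.O=[C:6]=[O:8]`

`C[C:9]1(C)[C:6](=O)[O:8][C@@H:1]1c1ccoc1>>C[C:9](C)=[CH:1]c1ccoc1.O=[C:6]=[O:8]`

The two reactions drawn here belong to one class: read from left to right, each is a loss of carbon dioxide from a beta-lactone ([2+2] cycloreversion to an alkene).

The single change between the two structures is the group on C1: a 2-chlorophenyl group in the 2-chlorophenyl member and a 3-furyl group in the 3-furyl member. In the 2-chlorophenyl member, the chlorine stands on the benzene ring carbon next to the carbon bonded to C1. In the 3-furyl member, one ring carbon separates the furan oxygen from the carbon bonded to C1. Each reactant is a beta-lactone, a four-membered ring of three carbons and one oxygen. Going round that ring, C1 is bonded to O8, O8 to the carbonyl carbon C6, C6 to C9, and C9 back to C1. C9 carries two methyl groups, and C1 carries one hydrogen beside the varied group. In both reactions, C9-C6 and C1-O8 break, and no new pair of atoms becomes bonded. C9-C1 rises to a double bond, as does O8-C6. The varied group therefore sits directly on a reacting atom, while its own ring atoms are outside the bonds that change. The products are carbon dioxide, which contains C6 and O8, and an alkene in which C9 keeps its two methyl groups and C1 keeps its hydrogen and the varied group.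

The level B3LYP-D3(BJ)/def2-SVP and the gas phase hold for every barrier here; both kinds of energy rest on the geometries computed at B3LYP-D3(BJ)/def2-SVP, and the harmonic frequencies are computed there too; no lower barrier is named where the two lie within 1.0 kcal/mol; the two barriers have one kind of zero: the reactant at its lowest located minimum; zero-point-corrected means that the zero-point energy of the harmonic vibrations is added to the electronic energy.

In electronic energy one finds a barrier of 40.3 kcal/mol for the 2-chlorophenyl member and of 32.6 kcal/mol for the 3-furyl member; between the two lies a gap of 7.7 kcal/mol, the 3-furyl member being the lower.

For the 2-chlorophenyl member the barrier in the zero-point-corrected energy is 37.5 kcal/mol, for the 3-furyl member it is 30.5 kcal/mol; between the two lies a gap of 7.0 kcal/mol, the 3-furyl member being the lower.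

Between electronic energy and the zero-point-corrected energy the two barriers move by -2.8 kcal/mol (the 2-chlorophenyl member) and -2.1 kcal/mol (the 3-furyl member); the gap between the two, counted as the 3-furyl member's barrier less the 2-chlorophenyl member's, changes from -7.7 kcal/mol to -7.0 kcal/mol, by 0.7 kcal/mol.

With 196 pairs of 106 reactions of this class counted, the median size of a barrier's move is 2.5 kcal/mol, that of a gap's move 0.2 kcal/mol; 0.3 kcal/mol or less holds for eight of ten gaps; the order that is called in electronic energy, in 151 pairs, stands in the zero-point-corrected energy in 145, is turned round in none and is too close to call in 6; this pair is among those counted.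

If a further pair of this class is in question, the gap in the zero-point-corrected energy is usually found within 0.3 kcal/mol of the gap in electronic energy; a single barrier is another matter: its median move, 2.5 kcal/mol, is at least twice the gap's, 0.2 kcal/mol; how true the harmonic treatment is lies outside these numbers.

Here the gap moves by 0.7 kcal/mol and so lies beyond the 0.3 kcal/mol that eight of ten keep; the pair's order holds: the 3-furyl member has the lower barrier in electronic energy and in the zero-point-corrected energy.

How often such an estimate holds was counted on some computed cases of the class; for further cases it may hold less often.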